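Look at what sits on the reacting atoms in `CCOC(=O)[C@@H:3]([CH:9]=[CH2:6])[O:1][C:5](C(F)(F)F)=[NH:2]>>CCOC(=O)/[CH:3]=[CH:9]\[CH2:6][NH:2][C:5](C(F)(F)F)=[O:1]`. On the left, C3 carries the ester group and O1, and it is bonded to C9, the inner carbon of a vinyl group that ends in the methylene carbon C6. O1 is joined to C5, which bears the trifluoromethyl group and a double bond to N2, and N2 carries one hydrogen. Now you tell me: what has to change to reach the right-hand side? N2-C6 forms and O1-C3 breaks. C5-O1 rises to a double bond, N2-C5 drops to a single bond, C3-C9 rises to a double bond, and C9-C6 drops to a single bond. As drawn, from left to right, this step is a [3,3]-sigmatropic rearrangement of an allylic imidate to an amide (the Overman type).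

The structures for this case come from B3LYP-D3(BJ)/def2-SVP in gas phase: the saddle point and the minima on both sides were optimised there, and each other level you will meet is a single point on those geometries. At that saddle point the reacting atoms form a ring of six atoms, a chair. What does the barrier come to? And how far does the number differ from one level to another?

One convention comes first: unless the sentence names something else, read every energy as electronic energy at B3LYP-D3(BJ)/def2-SVP in the gas phase and every barrier as measured from the reactant at its lowest located minimum. The calculation gives a 29.3 kcal/mol barrier in electronic energy above the reactant at its lowest located minimum at B3LYP-D3(BJ)/def2-SVP in the gas phase, and that is your reference. Start with the basis set: here you have a 30.8 kcal/mol barrier in electronic energy above the reactant at its lowest located minimum at B3LYP-D3(BJ)/def2-TZVP//B3LYP-D3(BJ)/def2-SVP in the gas phase. Another functional on that basis set brings a 34.2 kcal/mol barrier in electronic energy above the reactant at its lowest located minimum at PBE0-D3(BJ)/def2-TZVP//B3LYP-D3(BJ)/def2-SVP in the gas phase. A third gives you a 38.6 kcal/mol barrier in electronic energy above the reactant at its lowest located minimum at M06-2X/def2-TZVP//B3LYP-D3(BJ)/def2-SVP in the gas phase. The list of barriers closes with a 36.3 kcal/mol barrier in electronic energy above the reactant at its lowest located minimum at ωB97X-D/6-311+G(d,p)//B3LYP-D3(BJ)/def2-SVP in the gas phase.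

Now the other end of the path. Here you have a reaction energy of -25.9 kcal/mol in electronic energy between the reactant and the product, each at its lowest located minimum at B3LYP-D3(BJ)/def2-SVP in the gas phase, and next to it a reaction energy of -23.6 kcal/mol in electronic energy between the reactant and the product, each at its lowest located minimum at B3LYP-D3(BJ)/def2-TZVP//B3LYP-D3(BJ)/def2-SVP in the gas phase. Then come a reaction energy of -24.1 kcal/mol in electronic energy between the reactant and the product, each at its lowest located minimum at PBE0-D3(BJ)/def2-TZVP//B3LYP-D3(BJ)/def2-SVP in the gas phase and a reaction energy of -20.5 kcal/mol in electronic energy between the reactant and the product, each at its lowest located minimum at M06-2X/def2-TZVP//B3LYP-D3(BJ)/def2-SVP in the gas phase. The list closes with a reaction energy of -24.9 kcal/mol in electronic energy between the reactant and the product, each at its lowest located minimum at ωB97X-D/6-311+G(d,p)//B3LYP-D3(BJ)/def2-SVP in the gas phase.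

How wide is the gap from each level to the geometry's own? Take the barriers again, in the same order. Set against B3LYP-D3(BJ)/def2-SVP, B3LYP-D3(BJ)/def2-TZVP//B3LYP-D3(BJ)/def2-SVP raises the barrier, counted from the reactant at its lowest located minimum, by 1.5 kcal/mol; both barriers are in electronic energy in the gas phase. For the next level, set against B3LYP-D3(BJ)/def2-SVP, PBE0-D3(BJ)/def2-TZVP//B3LYP-D3(BJ)/def2-SVP raises the barrier, counted from the reactant at its lowest located minimum, by 4.9 kcal/mol; both barriers are in electronic energy in the gas phase. On the third, set against B3LYP-D3(BJ)/def2-SVP, M06-2X/def2-TZVP//B3LYP-D3(BJ)/def2-SVP raises the barrier, counted from the reactant at its lowest located minimum, by 9.3 kcal/mol; both barriers are in electronic energy in the gas phase. And for the remaining level, set against B3LYP-D3(BJ)/def2-SVP, ωB97X-D/6-311+G(d,p)//B3LYP-D3(BJ)/def2-SVP raises the barrier, counted from the reactant at its lowest located minimum, by 7.0 kcal/mol; both barriers are in electronic energy in the gas phase.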